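`C/[CH:8]=[N:5]/O.C[C:3](C)=[CH:1]O`

Student: Which bonds are made and broken in this step, and how far does its barrier depend on the kind of calculation?

Tutor: Look for C1-C8, C3-N5, C3-C1 and C8-N5 in the drawn reaction: `C/[CH:8]=[N:5]/O.C[C:3](C)=[CH:1]O>>C[C:3]1(C)[N:5](O)[C@@H:8](C)[C@H:1]1O`. Sorted by what happens to the bonds, this step stands with steps that start from two molecules, from a public data set, recomputed alike, in which likewise a carbon-carbon bond forms, a carbon-nitrogen bond forms, a carbon-carbon double bond becomes a single bond and a carbon-nitrogen double bond becomes a single bond. Of a structure only the changing bonds, and which of them have an atom in common, decide on membership; 10 non-hydrogen atoms is the largest member's size.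

Take the two molecules one at a time. One is the oxime of acetaldehyde: C8 carries a methyl group and a hydrogen and is double-bonded to N5, and N5 carries a hydroxyl group. The other is an enol: C3 carries two methyl groups and is double-bonded to C1, and C1 carries a hydrogen and a hydroxyl group. Two bonds form between the molecules: C1-C8 joins the two carbons that carry a hydrogen, and C3-N5 joins the carbon with the two methyl groups to the nitrogen. In the same step C3-C1 drops to a single bond, and C8-N5 drops to a single bond. The product is an azetidine, a four-membered ring of C1, C3, N5 and C8. Its nitrogen N5 now bears two ring carbons and its hydroxyl group, C3 is a quaternary carbon, and C1 and C8 are stereocentres, each drawn with a defined configuration.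

Counted from the separated molecules: electronic energies, gas phase, geometries from B3LYP-D3(BJ)/def2-SVP throughout. +2.5 kcal/mol: by so much this step's barrier moves from B3LYP-D3(BJ)/def2-SVP, 69.9 kcal/mol, to ωB97M-V/def2-TZVP, 72.4 kcal/mol. Eight of ten of the 85 steps of its class computed alike show a move between +1.2 kcal/mol and +4.6 kcal/mol, with a median of +2.7 kcal/mol: this step lies inside that span. Add the class's median to a barrier at B3LYP-D3(BJ)/def2-SVP: in eight of ten or more of these steps the sum lay within 1.9 kcal/mol of the barrier at ωB97M-V/def2-TZVP; on a next step of the class allow for as much. Taken as it is, this step's barrier at B3LYP-D3(BJ)/def2-SVP misses the one at ωB97M-V/def2-TZVP by 2.5 kcal/mol; with the median added the sum reads 72.6 kcal/mol and misses by 0.2 kcal/mol: within the allowance. This step belongs to the 85 steps counted.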